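How does this silyl amide rearrange, and what margin do I keep on its barrier for a further reaction of the same class?

Start with the groups as drawn, in `C[N:9]([C:7](c1ccc(Br)cc1)=[O:8])[SiH:1](C)C>>C/[N:9]=[C:7](\c1ccc(Br)cc1)[O:8][SiH:1](C)C`.

The step drawn here, read from left to right, is a 1,3-shift of a silyl group from nitrogen to oxygen.

Take the reactant atom by atom. N9 is the nitrogen of a tertiary amide, and it carries three groups: a methyl group, the carbonyl carbon C7 and the silicon Si1. Si1 carries one hydrogen and two methyl groups beside N9, which makes the migrating group a dimethylsilyl group. C7 has three neighbours: N9, the oxygen O8, to which it is double-bonded, and an aromatic ring. That ring is a six-membered benzene ring with a bromine at the position para to C7. O8 is bonded to C7 alone in the reactant. The four reacting atoms form an open chain, Si1 to N9 to C7 to O8, with the bromophenyl ring attached at C7, the atom between the nitrogen and the oxygen.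

Four bonds change among these four atoms. Si1-O8 forms, and Si1-N9 breaks. N9-C7 rises to a double bond, and C7-O8 drops to a single bond. The two methyl groups and the hydrogen on Si1, the methyl group on N9 and the bromophenyl ring on C7 stay where they are drawn. The product is a silyl imidate: O8 now bears the dimethylsilyl group, and N9 bears its methyl group and the double bond to C7.

In this class one molecule passes through the saddle point; level, geometries and harmonic frequencies: B3LYP-D3(BJ)/def2-SVP, gas phase; both barriers count from the reactant at its lowest located minimum.

Vibrations keep half a quantum each even at absolute zero: the zero-point energy; its change on the way to the saddle point goes into the barrier.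

This reaction's barrier: 14.2 kcal/mol in electronic energy, 13.7 kcal/mol with zero-point energy; the correction is -0.5 kcal/mol.

104 reactions counted for the class: a median correction of -0.5 kcal/mol, four in five between -0.8 kcal/mol and -0.3 kcal/mol.

What to try on a further reaction of the class: take off 0.5 kcal/mol, allow a margin of 0.3 kcal/mol; at least four cases in five stayed inside that.

For this reaction the median correction gives 13.7 kcal/mol, the computed barrier 13.7 kcal/mol: a gap of 0.0 kcal/mol, inside the margin.

How often such an estimate holds was counted on some computed cases of the class; for further cases it may hold less often.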